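How high is the barrier when an iron hydride complex meets a ketone that carries a branched ring carbon beside its carbonyl group? The answer starts from the drawing of the step: `Cc1ccc([C:1]([C@H]2CCCc3c(C)ccnc32)=[O:5])cc1C.[FeH2:7]<-1<-2(<-[C-]#[O+])<-[P:3](C(C)C)(CC[NH:6]2CC[P:8]1(C(C)C)C(C)C)C(C)C>>Cc1ccc([C@@H:1]([C@H]2CCCc3c(C)ccnc32)[O-:5])cc1C.[FeH+:7]<-1<-2(<-[C-]#[O+])<-[NH:6](CC[P:3]1(C(C)C)C(C)C)CC[P:8]2(C(C)C)C(C)C`. What happens here is the shift of a hydride from a pincer complex of iron to a carbonyl group, as far as the ion pair. The ketone carbon C1 bears a dimethylphenyl ring on one side and, on the other, the saturated ring of a methyl-substituted tetrahydroquinoline. OrbMol v2 (a neural network potential) supplied both energies and geometries. The ligands on Fe7 at the start include carbon monoxide and an amine pincer with two diisopropylphosphino arms. Alongside them sit the two hydrides H7a and H7b. As the drawing has it, C1-H7a forms while Fe7-H7a breaks. Though it is not drawn, at the end H7a is still held by Fe7 as well. H6 stays on N6, and at the end it holds O5 in an ion pair, and its own move was not followed. The two drawn molecules make up one complex at the start. The complex was treated as a singlet throughout.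

The forecaster had the structures, the type of step, the method and a remark on the start, but no number. The forecaster reasoned that the two hydrides, the strong acceptor carbon monoxide and the phosphino arms left H7a opposite H7b or another strong donor, and it judged that hydride unusually hydridic and labile. It expected H6 on the amine to sit within reach of O5, which could accept a hydrogen bond from it while C1 took H7a, an outer-sphere, bifunctional arrangement that needed no prior attachment of the ketone to the metal. It weighed against this an aryl ketone slightly deactivated by conjugation with the electron-rich dimethylaryl ring, crowded by the branched ring carbon beside it and strained further by the isopropyl groups, and it concluded that these factors raised the barrier modestly while the hydrogen bond and the strong hydride donor kept it low. The forecaster reasoned that parting the charges cost energy in the gas phase, yet it expected the alkoxide O5 to stay by the cation, held by a strengthened hydrogen bond to H6 and by electrostatic attraction, with the vacant site on the metal offering some further stabilisation. It counted the new carbon-hydrogen bond as a gain as well and judged the step near thermoneutral, slightly uphill. From that balance it placed the saddle point central to slightly late, with the forming bond between C1 and H7a well stretched relative to a finished bond and Fe7-H7a lengthened from its starting value.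

OrbMol v2 imitates ωB97M-V/def2-TZVPD, and a small network trained at this level on similar steps corrected its electronic energies. Zero-point energy is not part of the electronic energies, and a hydrogen moves in this step. Barriers are counted from the starting form, in gas-phase electronic energy. The step takes a climb of 16.0 kcal/mol to the saddle point. The start is one located arrangement of the partners, in one conformer, which need not be the lowest. The step ends 14.0 kcal/mol above its start, which leaves a barrier that comes to 2.0 kcal/mol for the way back. In one direction, forward or back, the barrier is near the error of the method. The guess for the barrier, 11.0 kcal/mol, ended up 5.0 kcal/mol too low. The guess for the end minus the start, 3.0 kcal/mol, was 11.0 kcal/mol too low.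

Around the hydrogen in transit, C1-H7a is 1.57 Å in the transition structure, and at the saddle point Fe7-H7a measures 1.69 Å. For C1-H7a at the saddle the forecast was 1.62 Å, 0.05 Å too long, and the guess of 1.69 Å for Fe7-H7a at the transition state met the computed value. O5···H6 is 2.05 Å at the saddle point, and at the transition state O5-C1 comes to 1.25 Å. At the saddle point N6-H6 measures 1.02 Å. At the transition state Fe7-H7b comes to 1.53 Å. Fe7-P3 is 2.25 Å at the saddle point, and at the saddle point Fe7-P8 reads 2.19 Å. No bond lengths are given for the start and the end, as too few were checked.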